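Problem as set: take `N#C[C@@H]1C[C@@H:1]1[OH:5]>>[H][H].N#C[C@@H]1C[C:1]1=[O:5]`, where a cyclopropanol bearing a cyano group on the neighbouring ring carbon gives up dihydrogen and leaves the ring ketone. How high is the barrier, and what is the reaction energy between the two ends of the path? The convention for the answer: the level is B3LYP-D3(BJ)/def2-SVP in the gas phase and the energies are given in electronic energy, unless something else is named; a barrier is counted from the minimum at the reactant end of the path.

Solution. Start by reading the structures. C1 is a ring carbon that carries H1 and the hydroxyl oxygen O5, and O5 carries H5. C1-H1 breaks, O5-H5 breaks, and H5-H1 forms. The drawn product has a carbonyl at C1, so O5-C1 rises to a double bond. The reacting atoms C1, H1, H5 and O5 form a ring of four atoms at the saddle point.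

What would one say from the structures alone? The forecaster reasoned that a four-centre loss of dihydrogen should be intrinsically costly, since the orbitals of the breaking bonds would be poorly aligned with the new bond. It reasoned that a carbonyl carbon pinned inside a three-membered ring should add to the cost. The forecaster thought the cyano group would make H1 less hydridic and so less willing to pair with H5. Its barrier was therefore expected to lie somewhat above that of a simple alcohol. On geometry, the forecaster argued that carbon would give up its hydrogen reluctantly, so that C1-H1 should be stretched well beyond its resting value. The new bond was expected to be largely made, a little longer than in free dihydrogen.

Now the computed values. The climb comes out as a 98.2 kcal/mol barrier in electronic energy above the minimum at the reactant end of the path at B3LYP-D3(BJ)/def2-SVP in the gas phase. The blind forecast of 92.0 kcal/mol for the barrier in electronic energy above the minimum at the reactant end of the path at B3LYP-D3(BJ)/def2-SVP in the gas phase came out 6.2 kcal/mol too low. At the other end of the path the calculation finds a reaction energy of 36.5 kcal/mol in electronic energy between the minima at the two ends of the path at B3LYP-D3(BJ)/def2-SVP in the gas phase.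

Next question: what does the four-atom ring look like at the top? The optimised saddle point has lengths of 0.99 Å for H5-H1 and 1.44 Å for C1-H1 and 1.42 Å for O5-H5 at the transition state. For reference, the starting alcohol has a C1-H1 distance of 1.10 Å at the reactant end of the path and an O5-H5 distance of 0.97 Å. On the new bond: the blind forecast of 0.98 Å for H5-H1 at the transition state came out 0.01 Å too short, which counts as a hit. For the carbon-hydrogen stretch, the forecast of 1.55 Å for C1-H1 came out 0.11 Å too long, which counts as a hit.

How far have the bonds changed? A note on definitions: charges are IAO charges and bond orders are Wiberg bond orders in the IAO basis. By that count, O5-H5 has covered 82% of the way to its product bond order at the transition state, while H5-H1 has covered 27% of the way to its product bond order. In bond order, the new bond is thus less fully made than the forecaster expected, though the forecast of its length was a hit. Also, this is a central transition state.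

The answer: a barrier of 98.2 kcal/mol in electronic energy above the minimum at the reactant end of the path at B3LYP-D3(BJ)/def2-SVP in the gas phase; a reaction energy of 36.5 kcal/mol in electronic energy between the minima at the two ends of the path at B3LYP-D3(BJ)/def2-SVP in the gas phase.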